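Look at the two bonds you have to make in `CC[N+:2](=[CH2:8])[O-:7].N#CC[CH:6]=[CH2:5]>>CC[N:2]1[CH2:8][C@@H:6](CC#N)[CH2:5][O:7]1`: C8-C6 and O7-C5. The step drawn here, read from left to right, is a 1,3-dipolar cycloaddition of a nitrone to an alkene.

What are the two molecules? On the left you have the nitrone `[CH2:8]=[N+:2]([O-:7])CC`. Its nitrogen, N2, carries a formal positive charge and has three neighbours: C8, a methylene carbon joined to it by a double bond; O7, an oxygen with a formal negative charge; and an ethyl group. Beside it stands the alkene `[CH2:5]=[CH:6]CC#N`. Its double bond lies between C5, a terminal methylene carbon, and C6, a carbon with one hydrogen. C6 also carries a methylene group, and that methylene carries the cyano group.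

Which ends meet? Read the labels. The carbon of the nitrone, C8, goes to C6, the substituted carbon of the alkene, and the oxygen, O7, goes to the terminal carbon, C5.

What has to give way to make room for those two new bonds? C8-N2 drops to a single bond. C6-C5 drops to a single bond. Nothing is drawn as breaking outright: every atom of both reactants stays in the one product.

And what do you get? The product is `CC[N:2]1[CH2:8][C@@H:6](CC#N)[CH2:5][O:7]1`. Trace its ring with your finger: N2, C8, C6, C5, O7 and back to N2, a ring of five atoms, with both formal charges gone. The ethyl group stays on N2, and the oxygen O7 now has N2 on one side and C5 on the other. C6 is drawn as a stereocentre, standing between the ring carbons C8 and C5, and it holds the cyanomethyl side chain. That side chain and the ethyl group both come through unchanged, as drawn.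

Where do the reacting atoms stand between those two ends? At the saddle point the same five atoms, N2, C8, C6, C5 and O7, form a ring, and its shape is endo.

Energies are electronic, at B3LYP-D3(BJ)/def2-SVP in the gas phase, counted from the complex of the two partners; how far a bond has come means the share made of its change in Wiberg bond order between the path's two ends. 14.2 kcal/mol up to the saddle point, -22.2 kcal/mol from end to end of the path. The saddle point has C8-C6 at 2.14 Å (bond order 0.42) and O7-C5 at 2.08 Å (bond order 0.39). There the two forming bonds have come 40% of their way on the mean; in its class, 415 steps computed alike, the median is 39% and eight of ten lie between 30% and 42%: this step lies inside that span. Up to a reaction energy of -20.9 kcal/mol, their median, these steps make up the more downhill half, with saddle points at a median of 37%; the other half at 41%: in this class the bonds have come less far at the saddle points of the more downhill steps; this step is of the more downhill half. Three classes, computed alike and ordered by their median reaction energies, each with that median and, behind it, the median of how far the bonds have come at its saddle points: a 1,3-dipolar cycloaddition of a nitrile sulfide to an alkene, 410 steps: -33.6 kcal/mol, 27%; this step's class, 415 steps: -20.9 kcal/mol, 39%; a [1,5]-sigmatropic hydrogen shift, 508 steps: -3.4 kcal/mol, 49%. In this step's class the bonds have come within 9 points of the class's median in eight of ten or more of the steps: so much to allow for on a next step of the class; less far the more downhill that next step is. At the more reliable ωB97M-V/def2-TZVP the median reaction energy for the 1,3-dipolar cycloaddition of a nitrile sulfide to an alkene would be about -44 kcal/mol in place of -33.6 kcal/mol.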